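`[cH:1]1[cH:10][n:3][n:4][cH:11][n:5]1.O=[N+]([O-])/[CH:2]=[CH:7]/C1CC1>>O=[N+]([O-])[C@H:2]1[C@H:10]2[CH:1]=[N:5][C@H:11]([N:4]=[N:3]2)[C@@H:7]1C1CC1`

`[cH:1]1[cH:10][n:3][n:4][cH:11][n:5]1.CC/[CH:7]=[CH:2]/[N+](=O)[O-]>>CC[C@@H:7]1[C@@H:11]2[N:4]=[N:3][C@@H:10]([CH:1]=[N:5]2)[C@H:2]1[N+](=O)[O-]`

Taken from left to right as drawn, each of the two reactions is a Diels-Alder reaction of an azine with an alkene or allene.

The single change between the two reactions is the group on C7: a cyclopropyl group in the cyclopropyl member, an ethyl group in the ethyl member. On the left-hand side of each reaction stand two molecules. One is a six-membered ring of C1, C10, N3, N4, C11 and N5, with three carbons and three nitrogens. The other is an alkene with its double bond between C2 and C7, a nitro group on C2 and the varied group on C7. On the right-hand side stands one bicyclic molecule, in which C10 and C11 are the bridgeheads, joined by three bridges of two atoms each: N3 and N4, C1 and N5, C2 and C7. In both members the right-hand side has two bonds that the left-hand side lacks, C10-C2 and C11-C7. No bond is gone as drawn. C2-C7 drops to a single bond. N3-N4 and C1-N5 each rise to a double bond, while C10-N3, N4-C11, C1-C10 and C11-N5 drop to single bonds. The varied group sits directly on C7, an atom whose bonds change: an alkene carbon on the left-hand side, and on the right-hand side a ring carbon bearing the new bond C11-C7.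

The four numbers rest on the structures optimised at B3LYP-D3(BJ)/def2-SVP; neither the kind of energy nor the medium changes: each number is an electronic reaction energy in the gas phase; lower means more negative or less positive, and a lower member is named only where the two differ by more than 1.0 kcal/mol; right-hand side less left-hand side, taken between the separate, relaxed molecules of the two sides: that is either member's reaction energy.

At M06-2X/def2-TZVP the reaction energy of the cyclopropyl member is -13.2 kcal/mol and that of the ethyl member -14.3 kcal/mol; the ethyl member's reaction energy is the lower of the two, by 1.1 kcal/mol.

The cyclopropyl member's reaction energy at ωB97M-V/def2-TZVP amounts to -16.8 kcal/mol, the ethyl member's to -17.5 kcal/mol, 0.7 kcal/mol from each other: no lower member is named.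

The difference, the ethyl member's reaction energy less the cyclopropyl member's, is itself a reaction energy: that of a formal exchange, the ethyl member's reaction run forwards and the cyclopropyl member's run backwards.

Between M06-2X/def2-TZVP and ωB97M-V/def2-TZVP the shifts in reaction energy are -3.6 kcal/mol for the cyclopropyl member, -3.2 kcal/mol for the ethyl member; the difference was -1.1 kcal/mol and becomes -0.7 kcal/mol: a change of 0.4 kcal/mol.

The count for this class covers 319 pairs built from 277 reactions: signs aside, the median is 2.9 kcal/mol for a reaction energy's shift and 0.3 kcal/mol for a difference's change, and 0.7 kcal/mol bounds the change in eight pairs out of ten; a lower member is named at M06-2X/def2-TZVP in 234 pairs; at ωB97M-V/def2-TZVP that member stays lower in 206, gives way in none, and the call is too close in 28; the pairs counted for the class include this pair.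

For a pair of the class that was not counted, estimate the difference at ωB97M-V/def2-TZVP by the one at M06-2X/def2-TZVP; eight times out of ten the two lie within 0.7 kcal/mol; in 206 of the 234 ranked pairs the lower member stays the same; for a single reaction energy the median shift is 2.9 kcal/mol: at least twice a difference's 0.3 kcal/mol; the counts compare one setting with the other and give no verdict on either level.

The rule, applied to this pair, misses by 0.4 kcal/mol, within the 0.7 kcal/mol allowed; the ranking that can be given at M06-2X/def2-TZVP, with the ethyl member lower, is too close to call at ωB97M-V/def2-TZVP.

How often such an estimate holds was counted on some computed cases of the class; for further cases it may hold less often.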